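Take `CCC[CH2:6][OH:9].C1CC1[N:3]=[CH2:7]>>CCC[CH:6]=[O:9].C1CC1[NH:3][CH3:7]`: how far along are the bonds at the top of the climb, and how much energy does it cost to get there?

On seeing the two structures, the forecaster pictured one cyclic arrangement of O9, H9, N3, C7, H6 and C6. It reasoned that H6 should cross as a hydride-like atom and H9 as a proton-like atom.

Before we follow that thought any further, let us read the drawing with care. The step drawn here, read from left to right, is an uncatalysed transfer of two hydrogens from an alcohol to an imine. Partner A is `CCC[CH2:6][OH:9]`, which bears O9, H6, C6 and H9, and partner B is `[CH2:7]=[N:3]C1CC1`, which bears N3 and C7. C6 carries the propyl chain, the oxygen O9 and the hydrogen H6, and H9 sits on O9. N3 carries the cyclopropyl group and is double-bonded to C7, a methylene end. H6-C6 and O9-H9 break, and H6-C7 and H9-N3 form. C6-O9 rises to a double bond and C7-N3 drops to a single bond.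

Now back to the forecaster, who had only this drawing to go on. The forecaster reasoned that the climb should be costly because two hydrogens must move at once through a cyclic geometry. It reasoned that a hydride-like hop between two carbon atoms should be intrinsically expensive too. The forecaster argued that the bond changes of an alcohol and an imine turning into an aldehyde and an amine should roughly balance. The forecaster concluded that the transition state should sit central. The forecaster expected H6-C7 to be still long at that point. H9-N3 was expected to be somewhat shorter, since proton transfer to nitrogen should run a little ahead of the shift between the carbons.

That leaves three things to ask of the calculation: how long the two new bonds are, where the saddle point sits, and how high the climb is. Let us take the geometry to begin with. The path runs in one stage, and its saddle point has a single imaginary frequency of 1224i cm-1. The motion in that mode spreads over the forming and breaking bonds. H6-C7 makes up 26% of the stretching of the four forming and breaking bonds in the imaginary mode, and H6-C6 makes up 24% of the stretching of the four forming and breaking bonds in the imaginary mode. O9-H9 makes up 30% of the stretching of the four forming and breaking bonds in the imaginary mode, and H9-N3 makes up 19% of the stretching of the four forming and breaking bonds in the imaginary mode.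

Follow H6 across. It begins on carbon with H6-C6 at 1.11 Å at the reactant end of the path and arrives with H6-C7 at 1.11 Å at the product end of the path. Between those ends it stands between C6 and C7, with H6-C6 at 1.30 Å at the transition state and H6-C7 at 1.48 Å. The forecast of 1.40 Å for H6-C7 came out 0.08 Å too short, which counts as a hit.

Now do the same for H9. It begins on oxygen with O9-H9 at 0.98 Å at the reactant end of the path and arrives with H9-N3 at 1.02 Å at the product end of the path. Between those ends it stands between O9 and N3, with O9-H9 at 1.33 Å at the transition state and H9-N3 at 1.16 Å. The forecast of 1.30 Å for H9-N3 came out 0.14 Å too long.

How far has each bond come? For that we turn from lengths to bond orders. Bond orders are Wiberg bond orders in the IAO basis and charges are IAO charges, at B3LYP-D3(BJ)/def2-SVP. Around H6 stand a bond order of 0.55 for H6-C6 at the transition state and a bond order of 0.38 for H6-C7. Around H9 stand a bond order of 0.31 for O9-H9 and a bond order of 0.58 for H9-N3. The carbon-oxygen and carbon-nitrogen bonds come in with a bond order of 1.30 for C6-O9 and a bond order of 1.41 for C7-N3. H6-C6 has made 42% of its change in bond order, and H6-C7 has made 40% of its change in bond order. O9-H9 has made 62% of its change in bond order, and H9-N3 has made 60% of its change in bond order. The four forming and breaking bonds have made 51% of their change in bond order on average. As for the position of the saddle point, the blind forecast that the transition state would be central holds: the saddle point is central.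

How much charge has crossed between the partners? The split stands at a net charge of 0.01 e on partner A at the transition state and a net charge of -0.01 e on partner B at the transition state.

What remains is the energy, so let us fix our terms. Unless something else is named, an energy here is an electronic energy at ωB97M-V/def2-TZVP on geometries from B3LYP-D3(BJ)/def2-SVP in the gas phase and a barrier is counted from the separated molecules. Look at how the frontier orbitals of the partners pair up. The gap from the HOMO of partner A to the LUMO of partner B at B3LYP-D3(BJ)/def2-SVP, 7.0 eV, is smaller than the gap from the HOMO of partner B to the LUMO of partner A at B3LYP-D3(BJ)/def2-SVP, 8.2 eV. The cost of reshaping each partner comes next, and here the two differ: the electronic distortion energy of partner B at B3LYP-D3(BJ)/def2-SVP in the gas phase, 8.3 kcal/mol, is smaller than that of partner A, 59.6 kcal/mol. Set against that cost is the attraction between the partners. The 59.6 kcal/mol of electronic energy to distort partner A, the 8.3 kcal/mol of electronic energy to distort partner B and the electronic interaction energy of -48.7 kcal/mol between them add up to the barrier of 19.2 kcal/mol in electronic energy above the separated molecules at B3LYP-D3(BJ)/def2-SVP in the gas phase. The step as a whole comes to a -8.4 kcal/mol reaction energy at ωB97M-V/def2-TZVP//B3LYP-D3(BJ)/def2-SVP in the gas phase, in electronic energy, between the separate, relaxed molecules of the two sides. At this level the step runs further downhill than the rough balance that the forecaster expected. A polar continuum is worth one look. At B3LYP-D3(BJ)/def2-SVP, in electronic energy, a conductor-like polarizable continuum model of acetonitrile in place of the gas phase raises the barrier, counted from the separated molecules, by 1.4 kcal/mol.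

That leaves the height itself, taken across the functionals and basis sets in turn. Keeping the structures of the saddle point and of the minima on both sides as B3LYP-D3(BJ)/def2-SVP gave them, the barrier in electronic energy above the separated molecules in the gas phase is 19.2 kcal/mol at B3LYP-D3(BJ)/def2-SVP, 21.4 kcal/mol at B3LYP-D3(BJ)/6-31G(d), 17.4 kcal/mol at PBE0-D3(BJ)/def2-SVP, 21.7 kcal/mol at PBE0-D3(BJ)/def2-TZVP and 29.6 kcal/mol at ωB97M-V/def2-TZVP. The blind forecast of 34.0 kcal/mol for the barrier in electronic energy above the separated molecules at ωB97M-V/def2-TZVP//B3LYP-D3(BJ)/def2-SVP in the gas phase came out 4.4 kcal/mol too high.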